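Here is the step as drawn, and I want you to read the groups off it: `C[C:8](=O)[C@:9]1(C)[CH:2]=[CH:4][C:6](C(=O)C(F)(F)F)=[CH:3]1>>C[C:8](=O)[C@@H:3]1[C:9](C)=[CH:2][CH:4]=[C:6]1C(=O)C(F)(F)F`. What does C9 carry in the reactant? It has four carbon neighbours: the methyl group, the acetyl group through its carbonyl carbon C8, and the ring atoms C2 and C3. So C9 holds no hydrogen. And what sits next door? C3 bears one hydrogen and lies between C9 and C6. C6 carries the trifluoroacetyl group, whose carbonyl carbon is joined directly to the ring. C2 and C4 each bear one hydrogen. The ring has five carbon atoms, in the order C9, C2, C4, C6, C3, and the reactant has its two double bonds at C4-C2 and C3-C6.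

The step drawn here, read from left to right, is a [1,5]-sigmatropic shift of an acyl group around a cyclopentadiene ring.

Now, what changes? Look at C8. C8-C9 breaks and C8-C3 forms, so the acetyl group ends up on C3, the ring neighbour of the carbon that held it. One bond forms and one breaks, and the remaining changes belong to the ring. C9-C2 rises to a double bond, and C6-C4 rises to a double bond. C3-C6 drops to a single bond, and C4-C2 drops to a single bond. Which atoms take part, then? They are C8 and the ring atoms C9, C2, C4, C6 and C3.

What stays where it was? The methyl group stays on C9, the trifluoroacetyl group stays on C6, and the hydrogens stay on C2, C3 and C4. What do you see in the product, `C[C:8](=O)[C@@H:3]1[C:9](C)=[CH:2][CH:4]=[C:6]1C(=O)C(F)(F)F`? C3 now carries its hydrogen, the acetyl group and the ring neighbours C9 and C6, all through single bonds. C9 carries the methyl group and is doubly bonded to C2. C6 carries the trifluoroacetyl group and is doubly bonded to C4. In the reactant, the acetyl and methyl groups share C9, and C3 separates C9 from C6. In the product, the acetyl group on C3 has the methyl-bearing C9 on one side and the trifluoroacetyl-bearing C6 on the other.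

A bond's progress is the share made of its change in Wiberg bond order from end to end of the path; the energies, electronic, in the gas phase, at B3LYP-D3(BJ)/def2-SVP, count from the minimum at the reactant end of the path. 21.1 kcal/mol up to the saddle point, -4.3 kcal/mol from end to end of the path. At the saddle point C8-C3 measures 2.06 Å (bond order 0.30) and C8-C9 measures 2.01 Å (bond order 0.39). The 97 steps of its class, computed alike, have a median of 50% for how far the two forming and breaking bonds have come at the saddle point, and eight of ten lie between 48% and 52%; here it is 45% on the mean: this step lies under the lower end of that span. These steps split at their median reaction energy, -1.7 kcal/mol: the half with the lower reaction energies has its saddle points at a median of 49%, the other half at 50%: within a point of each other: in this class the two halves do not part; this step is of the half with the lower reaction energies. Three classes computed alike, in the order of their median reaction energies, each with that median and with the median of how far the bonds have come at its saddle points: 44 steps of the kind a ring closure of an N-acyl nitrile imine to a 1,3,4-oxadiazole: -31.9 kcal/mol, 16%; 32 steps of the kind a 1,3-shift of boron from carbon to oxygen in an alpha-boryl ketone: -14.0 kcal/mol, 52%; this step's own class, 97 steps: -1.7 kcal/mol, 50%. A next step of this step's class has 2 points to allow for around the class's median: eight of ten or more of its steps keep within that. At the more reliable ωB97M-V/def2-TZVP the median reaction energy for the ring closure of an N-acyl nitrile imine to a 1,3,4-oxadiazole would be about -41 kcal/mol in place of -31.9 kcal/mol.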